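Take the step in front of you: `C[Si](C)(C)/[CH:2]=[CH:3]/[CH2:6][O:1][C:4](C)=[NH:7]>>C[Si](C)(C)[C@@H:2]([NH:7][C:4](C)=[O:1])[CH:3]=[CH2:6]`. What strikes you at once? The forecaster thought of a cyclic array of six atoms: O1, C4, N7, C2, C3 and C6.

Now read the drawing with me. O1 is bound to C6 and to C4, C4 carries a methyl group and a double bond to N7, and the trimethylsilyl group stands on C2, which shares a double bond with C3. On the way to the right-hand side, N7-C2 forms and O1-C6 breaks. C4-O1 rises to a double bond and N7-C4 drops to a single bond. C6-C3 rises to a double bond and C3-C2 drops to a single bond. As drawn, from left to right, this step is a [3,3]-sigmatropic rearrangement of an allylic imidate to an amide (the Overman type).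

How hard should that be? The forecaster reasoned that nothing on this simple imidate would loosen O1-C6, and it concluded that the barrier should get no help from that side. And the lengths at the saddle point? The forecaster pictured a fairly symmetric ring of six atoms. It expected both O1-C6 and N7-C2 to be stretched, with N7-C2 the slightly shorter of the two. The forecaster reasoned that the exchange of bonds should release energy and pull the forming bond toward the reactant side. It argued that the trimethylsilyl group on C2 should keep that forming bond somewhat long. Where on the path should the saddle point lie, then? The forecaster concluded that the transition state should sit in the middle.

Now turn to the calculation. Start with the convention for the energies: what follows is electronic energy at ωB97M-V/def2-TZVP on geometries from B3LYP-D3(BJ)/def2-SVP in the gas phase, with each barrier counted from the minimum at the reactant end of the path, wherever nothing else is named. The calculation locates the saddle point with a single imaginary frequency of 431i cm-1, and its reacting atoms form a ring of six atoms in the chair shape. How high does it stand? Level after level on the same structures (the saddle point and the minima on both sides, from B3LYP-D3(BJ)/def2-SVP), the barrier in electronic energy above the minimum at the reactant end of the path in the gas phase reads 34.7 kcal/mol at B3LYP-D3(BJ)/def2-SVP, 42.6 kcal/mol at M06-2X/6-31G(d), 40.0 kcal/mol at ωB97X-D/6-311+G(d,p), 41.0 kcal/mol at ωB97X-D/def2-TZVP and 40.2 kcal/mol at ωB97M-V/def2-TZVP. The blind forecast of 28.0 kcal/mol for the barrier in electronic energy above the minimum at the reactant end of the path at ωB97M-V/def2-TZVP//B3LYP-D3(BJ)/def2-SVP in the gas phase proved 12.2 kcal/mol too low. The step as a whole comes to a -14.3 kcal/mol reaction energy in electronic energy between the minima at the two ends of the path at ωB97M-V/def2-TZVP//B3LYP-D3(BJ)/def2-SVP in the gas phase.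

What about a surrounding medium? Going from the gas phase to the SMD (solvation model based on density) continuum model of acetonitrile at B3LYP-D3(BJ)/def2-SVP, in electronic energy, lowers the barrier, counted from the reactant at its lowest located minimum, by 1.8 kcal/mol. For the other continuum, going from the gas phase to the SMD (solvation model based on density) continuum model of toluene at B3LYP-D3(BJ)/def2-SVP, in electronic energy, moves the barrier, counted from the reactant at its lowest located minimum, by 0.8 kcal/mol: the two values count as about the same.

Now take the forming bond and place it against its end point: the path finishes with N7-C2 at 1.46 Å at the product end of the path, and the saddle point has N7-C2 at 2.19 Å at the transition state. The forecast of 2.08 Å for N7-C2 proved 0.11 Å too short, which counts as a hit. The breaking bond starts from O1-C6 at 1.44 Å at the reactant end of the path, and the optimised saddle point has O1-C6 at 1.98 Å at the transition state. The forecast of 2.15 Å for O1-C6 proved 0.17 Å too long. The guess that N7-C2 would be the slightly shorter of the two does not hold: at the saddle point it is the longer.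

Next come bond orders and charges: the charges are IAO charges and the bond orders are of Wiberg's kind, in the IAO basis, at B3LYP-D3(BJ)/def2-SVP. The saddle point carries a bond order of 0.33 for N7-C2 at the transition state and a bond order of 0.37 for O1-C6. Around the ring you find a bond order of 1.38 for C4-O1 and a bond order of 1.51 for N7-C4, then a bond order of 1.44 for C6-C3 and a bond order of 1.47 for C3-C2. For the charges, compare O1 with a charge of -0.35 e at the reactant end of the path with O1 with a charge of -0.45 e at the transition state. Compare also N7 with a charge of -0.51 e at the reactant end of the path with N7 with a charge of -0.47 e at the transition state.

Is there a stop along the way? Along the path the bonds change in one stage. How far have the two key bonds come at the saddle point? N7-C2 stands at 34% of its change in bond order at the transition state, and O1-C6 stands at 59% of its change in bond order. On average the two forming and breaking bonds stand at 46% of their change in bond order. As to the place of the saddle point on the path, the blind forecast that the transition state would be central holds: the transition state is central.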